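`C[N:6](C)CC1CCC1.C#C[CH2:8][Br:1]`

N6 is a tertiary amine nitrogen: it carries two methyl groups and a cyclobutylmethyl group. The cyclobutyl ring sits one carbon away from N6. C8 is a methylene carbon with Br1 on one side and the alkyne on the other. The alkyne is terminal, so its outer carbon carries only a hydrogen.

The reaction as drawn is `C[N:6](C)CC1CCC1.C#C[CH2:8][Br:1]>>C#C[CH2:8][N+:6](C)(C)CC1CCC1.[Br-:1]`.

The step drawn here, read from left to right, is a Menshutkin reaction (an amine with an alkyl halide). N6-C8 forms and C8-Br1 breaks. N6 ends with a formal positive charge, and Br1 leaves as bromide with a formal negative charge.

From the structures alone, the forecaster expected one saddle point and no intermediate, so the path should run in one stage. The forecaster reasoned that bromide would be a good leaving group and that the alkyne beside C8 would steady the transition state. It thought that the polar medium should help too, so the barrier should stay down. The forecaster reasoned that charge had to separate before the new bond was complete, so C8-Br1 should change ahead of N6-C8. The forecaster reasoned that forming ions from neutrals should release energy, which would move the transition state forward. It thought that the need to build up charge would keep the transition state from an early position, so it should be central.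

Now the path, from the reactant end to the product end. For what comes next, unless something else is named, an energy here is an electronic energy at B3LYP-D3(BJ)/ma-def2-SVP (with p functions on hydrogen) in a conductor-like polarizable continuum model of acetonitrile, and a barrier is counted from the complex of the two partners; the geometries were optimised in that medium too. The bonds to watch are N6-C8 and C8-Br1, and by bond order is meant the Wiberg bond order in the IAO basis, by charge the IAO charge.

Where does the transition state lie? The transition state lies at 34% of the stretch of the path in which the bonds change. The blind forecast that the transition state would be central does not hold: judged by how far the bond changes have come at the transition state, 33% on average (under 40% early, over 60% late), the transition state is early; the per cent of the stretch says where it lies on the way, which is another measure. The atoms to look at are N6, C8 and Br1: at 34% of the stretch of the path in which the bonds change the electronic energy at B3LYP-D3(BJ)/ma-def2-SVP (with p functions on hydrogen) in a conductor-like polarizable continuum model of acetonitrile is 4.6 kcal/mol above the complex of the two partners, with N6-C8 at 2.37 Å (bond order 0.24), C8-Br1 at 2.40 Å (0.53).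

How high is the climb? The calculation gives a barrier in electronic energy above the complex of the two partners at ωB97M-V/def2-TZVP//B3LYP-D3(BJ)/ma-def2-SVP (with p functions on hydrogen) in a conductor-like polarizable continuum model of acetonitrile that comes to 11.0 kcal/mol. Beside it stands a barrier in electronic energy above the complex of the two partners at B3LYP-D3(BJ)/ma-def2-SVP (with p functions on hydrogen) in a conductor-like polarizable continuum model of acetonitrile that comes to 4.6 kcal/mol. The blind forecast of 22.0 kcal/mol for the barrier in electronic energy above the complex of the two partners at B3LYP-D3(BJ)/ma-def2-SVP (with p functions on hydrogen) in a conductor-like polarizable continuum model of acetonitrile was 17.4 kcal/mol too high.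

On the shape of the path, the blind forecast that the path would run in one stage holds: the path runs in one stage.

Do the two bonds change together or one after the other? The forecast that C8-Br1 would change before N6-C8 along the path has the numbers leaning for it: the bond orders at the transition state put C8-Br1 ahead, though the lead is not wide enough on every measure for a firm call.

Take N6-C8 and C8-Br1 once more: at 97% of the stretch of the path in which the bonds change the electronic energy at B3LYP-D3(BJ)/ma-def2-SVP (with p functions on hydrogen) in a conductor-like polarizable continuum model of acetonitrile is 18.6 kcal/mol below the complex of the two partners, with N6-C8 at 1.67 Å (bond order 0.82), C8-Br1 at 2.97 Å (0.04). At 97% of that stretch the path is not yet at its end: the energy there lies 11.4 kcal/mol above the minimum at the product end of the path. For the whole step, the calculation finds a reaction energy of -30.0 kcal/mol in electronic energy between the minima at the two ends of the path at B3LYP-D3(BJ)/ma-def2-SVP (with p functions on hydrogen) in a conductor-like polarizable continuum model of acetonitrile.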